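Question: for the rearrangement `C[C:9](C[N:5](C)[C:3](=O)O)=[CH2:4]>>C[C@:9]1([CH2:4][C:3](=O)O)C[N:5]1C`, what does a reader of the bare structures foresee for the barrier, the geometry and the position of the transition state, and what does the calculation return?

The reactant `[CH2:4]=[C:9](C)C[N:5](C)[C:3](=O)O` carries a carbamic acid group on N5 and a terminal double bond between C9 and C4. In the product `C[N:5]1C[C@:9]1(C)[CH2:4][C:3](=O)O` the nitrogen sits in a three-membered ring, and the carboxyl carbon hangs on the former alkene terminus. So N5-C3 breaks, C3-C4 forms, N5-C9 forms, and C9-C4 drops to a single bond.

The forecaster thought at once of a carboxyl carbon migrating from nitrogen to carbon across the double bond. It reasoned that the nitrogen lone pair is shared with the carbonyl group and that the bond to be cut would therefore be costly to cleave. The forecaster judged the alkene to be unactivated, so nothing should pull C3 toward C4 at the outset. The small nitrogen ring was expected to make the product the less stable side. The forecaster argued that the reacting atoms would have to be kept in a cramped arrangement. From these points the forecaster concluded that the barrier should lie above that of a simple pericyclic shift. The forecaster inferred that a less stable product and an unactivated alkene should give a late transition state. It pictured N5-C3 stretched beyond its normal length there, and it expected N5-C9 to be fairly developed.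

Now the calculation. The reacting atoms C3, C4, C9 and N5 form a ring of four atoms at the saddle point, which has a single imaginary frequency of 549i cm-1, and the path has a single stage. For the energies, energies are given in electronic energy at B3LYP-D3(BJ)/def2-SVP in the gas phase, unless something else is named, and a barrier is counted from the minimum at the reactant end of the path. The climb from the reactant minimum is a barrier in electronic energy above the minimum at the reactant end of the path at B3LYP-D3(BJ)/def2-SVP in the gas phase that comes to 71.8 kcal/mol. The blind forecast of 55.0 kcal/mol for the barrier in electronic energy above the minimum at the reactant end of the path at B3LYP-D3(BJ)/def2-SVP in the gas phase lies 16.8 kcal/mol under the calculated value.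

The geometry comes next, bond by bond. For the closing ring bond the optimised saddle point has an N5-C9 distance of 1.88 Å at the transition state, against an N5-C9 distance of 1.46 Å at the product end of the path. On this length, the blind forecast of 2.00 Å for N5-C9 at the transition state is 0.12 Å longer than the calculated value and counts as a hit. The bond from nitrogen to the carboxyl carbon starts with an N5-C3 distance of 1.36 Å at the reactant end of the path, and the saddle point shows an N5-C3 distance of 1.55 Å at the transition state. The forecast of 2.10 Å for N5-C3 is 0.55 Å longer than the calculated value. The new carbon-carbon bond has a C3-C4 distance of 1.81 Å.

How far has each bond come at this point? Throughout, bond orders are Wiberg bond orders in the IAO basis and charges are IAO charges. C3-C4 has made 61% of its change in bond order at the transition state, and N5-C9 has made 45% of its change in bond order. N5-C3 has made 34% of its change in bond order. Over the set, the three forming and breaking bonds have made 47% of their change in bond order on average. As for the place of the saddle point on the path, the blind forecast that the transition state would be late does not hold: the transition state is central.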